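`CCC[C@H:8]1[CH2:9][C:3](=O)[O:6]1>>CCC[CH:8]=[CH2:9].O=[C:3]=[O:6]`

`COC(=O)[C@H:8]1[CH2:9][C:3](=O)[O:6]1>>COC(=O)[CH:8]=[CH2:9].O=[C:3]=[O:6]`

The two reactions drawn here belong to one class: read from left to right, each is a loss of carbon dioxide from a beta-lactone ([2+2] cycloreversion to an alkene).

One group separates the propyl member from the methoxycarbonyl member: C8 bears a straight propyl chain in the propyl member and a methyl ester, attached through its carbonyl carbon, in the methoxycarbonyl member. Each reactant is a four-membered lactone ring of three carbons and one oxygen. In both members C8 is bonded to the ring oxygen O6 and to the methylene carbon C9, C9 is bonded to the carbonyl carbon C3, and C3 is bonded to O6 and carries a carbonyl oxygen outside the ring. Both reactions break C9-C3 and C8-O6, which opens the ring into two fragments. C9-C8 rises to a double bond, and O6-C3 rises to a double bond. The changed group stands directly on C8, an atom of a breaking bond and of the new double bond. The products are an alkene, with C9 as its methylene end and the group still on C8, and carbon dioxide, built from C3, O6 and the carbonyl oxygen.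

All barriers here are electronic energies from one level, B3LYP-D3(BJ)/def2-SVP; the energies in both media rest on the geometries optimised in the gas phase; the two barriers have one kind of zero: the reactant at its lowest located minimum; two barriers that lie 1.0 kcal/mol or less apart count as too close to call. In the gas phase the calculation gives 36.0 kcal/mol for the propyl member and 39.0 kcal/mol for the methoxycarbonyl member; between the two lies a gap of 3.0 kcal/mol, the propyl member being the lower. In a conductor-like polarizable continuum model of toluene, the propyl member has a barrier of 34.5 kcal/mol and the methoxycarbonyl member one of 38.9 kcal/mol; the gap is 4.4 kcal/mol, and the lower barrier is the propyl member's. Between the gas phase and the conductor-like model of toluene the two barriers move by -1.5 kcal/mol (the propyl member) and -0.1 kcal/mol (the methoxycarbonyl member); the gap between the two, counted as the methoxycarbonyl member's barrier less the propyl member's, changes from +3.0 kcal/mol to +4.4 kcal/mol, by 1.4 kcal/mol. Taking the counted pairs of the class together, 196 pairs of 106 reactions, a barrier's move has a median size of 2.2 kcal/mol, a gap's move one of 0.8 kcal/mol, and eight of ten gaps move by no more than 1.6 kcal/mol; of the 151 pairs whose gap is called in the gas phase, the order is kept in the conductor-like model of toluene by 145, turned round by none and too close to call for 6; this pair is among those counted. Where a further pair of the class comes in, the gap in the conductor-like model of toluene is estimated as the gap in the gas phase, plus or minus 1.6 kcal/mol in eight cases of ten; the barriers themselves move at least twice as far: 2.2 kcal/mol in the median against 0.8 kcal/mol; how true the continuum model is lies outside these numbers. This pair's gap moves by 1.4 kcal/mol, within the 1.6 kcal/mol that eight of ten keep; the order of the two holds, with the propyl member the lower in the gas phase as in the conductor-like model of toluene.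

How often such an estimate holds was counted on some computed cases of the class; for further cases it may hold less often.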